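Start with what the drawing alone guarantees. In `N#C[C:9]#[N+:8][O-:6]` a cyano group sits on C9, the carbon end of the three-atom chain C9, N8, O6, and O6 at the other end carries the formal negative charge. In `CO/[CH:7]=[CH:3]/C=O` a double bond joins C7 and C3, with a methoxy group on C7 and a formyl group on C3. Each alkene carbon bears exactly one substituent, and each could in principle meet either end of the chain.

What, then, are the options? Two bonds must form in either case, and the two orientations differ in which atoms they pair. On the formyl-bearing carbon at oxygen path, C9-C7 forms and O6-C3 forms: `N#C[C:9]#[N+:8][O-:6].CO/[CH:7]=[CH:3]/C=O>>CO[C@H:7]1[C:9](C#N)=[N:8][O:6][C@@H:3]1C=O`. On the formyl-bearing carbon at carbon path, C9-C3 forms and O6-C7 forms: `N#C[C:9]#[N+:8][O-:6].CO/[CH:7]=[CH:3]/C=O>>CO[C@@H:7]1[O:6][N:8]=[C:9](C#N)[C@H:3]1C=O`. The products differ accordingly: `CO[C@H:7]1[C:9](C#N)=[N:8][O:6][C@@H:3]1C=O` has O6 on the formyl-bearing carbon, and `CO[C@@H:7]1[O:6][N:8]=[C:9](C#N)[C@H:3]1C=O` has C9 on it. On both paths the reacting atoms form a ring of five atoms at the transition state, and the formyl group is s-cis to the reacting C7-C3 double bond on both.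

Which orientation should have the lower barrier, judging from the structures alone? The forecaster reasoned that the cyano group would drain the chain and leave C9 as its electrophilic end, with O6 as the nucleophilic end. It reasoned that the methoxy and formyl groups would pull the same way on the double bond, making C3 nucleophilic and C7 electrophilic. The forecaster argued that C9 on C3 and O6 on C7 would pair each end with its natural partner. It thought that the reverse pairing would mismatch both bonds at once. The forecaster expected that the formyl-bearing carbon at carbon path would have the lower barrier, and that the gap between the two barriers would be clear.

Unless something else is named, an energy here is an electronic energy at ωB97M-V/def2-TZVP on geometries from B3LYP-D3(BJ)/def2-SVP in the gas phase, and a barrier is counted from the separated molecules. The blind forecast that the formyl-bearing carbon at carbon path would have the lower barrier holds: the barrier in electronic energy above the separated molecules at ωB97M-V/def2-TZVP//B3LYP-D3(BJ)/def2-SVP in the gas phase on the formyl-bearing carbon at carbon path, 13.4 kcal/mol, is lower than that on the formyl-bearing carbon at oxygen path, 18.3 kcal/mol. On the size of the separation, the blind forecast of 3.5 kcal/mol for the gap by which the formyl-bearing carbon at carbon path would lie below the other, both barriers taken in electronic energy above the separated molecules at ωB97M-V/def2-TZVP//B3LYP-D3(BJ)/def2-SVP in the gas phase, came out 1.4 kcal/mol too small, which counts as a hit.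

What is that separation in the calculation? The barrier in electronic energy above the separated molecules at ωB97M-V/def2-TZVP//B3LYP-D3(BJ)/def2-SVP in the gas phase of the formyl-bearing carbon at oxygen path lies 4.9 kcal/mol above that of the formyl-bearing carbon at carbon path. The formyl-bearing carbon at carbon path is favoured over the formyl-bearing carbon at oxygen path, of the paths computed.

Two barrier heights say nothing yet about the structures of the saddle points, and the bonds have to be inspected. By bond order is meant the Wiberg bond order in the IAO basis, at B3LYP-D3(BJ)/def2-SVP. How far has each forming bond come on the path that joins C9 to C7? C9-C7 stands at 36% of its change in bond order at the transition state of the formyl-bearing carbon at oxygen path, and O6-C3 stands at 24% of its change in bond order. The same question goes to the path that joins C9 to C3. C9-C3 stands at 28% of its change in bond order at the transition state of the formyl-bearing carbon at carbon path, and O6-C7 stands at 18% of its change in bond order.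

What does each pair of forming bonds show when the two paths stand side by side? The mean share of their change in bond order that the two forming bonds have made at the transition state of the formyl-bearing carbon at oxygen path, 30%, is larger than that at the transition state of the formyl-bearing carbon at carbon path, 23%. Where on the path does that place each saddle point? The transition state is early in both paths. How evenly do the two forming bonds share the work on each path? The synchronicity at the transition state of the formyl-bearing carbon at carbon path, 0.79, and that at the transition state of the formyl-bearing carbon at oxygen path, 0.81, are about the same.

Beyond the saddle points lie the two products, and their energies are still open. The reaction energy in electronic energy between the separate, relaxed molecules of the two sides at ωB97M-V/def2-TZVP//B3LYP-D3(BJ)/def2-SVP in the gas phase on the formyl-bearing carbon at oxygen path, -39.5 kcal/mol, is higher than that on the formyl-bearing carbon at carbon path, -47.1 kcal/mol.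

One last question concerns the method: what do the same two barriers come to at the level used for the geometries? The barrier in electronic energy above the separated molecules at B3LYP-D3(BJ)/def2-SVP in the gas phase on the formyl-bearing carbon at oxygen path, 14.1 kcal/mol, is higher than that on the formyl-bearing carbon at carbon path, 9.4 kcal/mol.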